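`c1cc([C+]([CH:1]=[CH2:5])[CH:3]=[CH2:2])co1>>c1cc(C2=[CH:3][CH2:2][CH2:5][CH+:1]2)co1`

`Clc1ccc([C+]([CH:1]=[CH2:5])[CH:3]=[CH2:2])cc1>>Clc1ccc(C2=[CH:3][CH2:2][CH2:5][CH+:1]2)cc1`

As drawn, from left to right, either reaction is a 4 pi electrocyclic ring closure of a pentadienyl cation.

Both reactions start from the same open chain of five carbons: C2, C3, a central carbon with no label, C1 and C5. The central carbon carries the positive charge as drawn, and a vinyl arm stands on each side of it, one with the double bond C3-C2, the other with the double bond C5-C1. The two chain ends, C5 and C2, are the atoms that join. C5-C2 forms, the one new bond in either reaction, and no bond breaks. C5-C1 drops to a single bond, and C3-C2 drops to a single bond. In the drawn product, C3 and the central carbon share a double bond, and the positive charge stands on C1.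

The one group that changes is the ring on the central carbon. In the 3-furyl member it is a furan ring, five-membered with one oxygen, and one ring carbon lies between its point of attachment and that oxygen. In the 4-chlorophenyl member it is a six-membered carbon ring with a chlorine opposite the point of attachment. Two carbons separate this group from C5, and two separate it from C2. Each product is a cation with a five-membered carbon ring, and the group stays on the former central carbon, now a ring member.

A barrier means, for both members, the height above the reactant at its lowest located minimum; no structure is optimised anew in the solvent model: the geometries are the gas-phase ones; no lower barrier is named where the two lie within 1.0 kcal/mol; every barrier below is an electronic energy at B3LYP-D3(BJ)/def2-SVP.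

The 3-furyl member's barrier stands at 16.1 kcal/mol and the 4-chlorophenyl member's at 15.1 kcal/mol in the gas phase, a gap of 1.0 kcal/mol: too close to call.

The barriers in a conductor-like polarizable continuum model of toluene are 14.2 kcal/mol for the 3-furyl member and 12.3 kcal/mol for the 4-chlorophenyl member; between the two lies a gap of 1.9 kcal/mol, the 4-chlorophenyl member being the lower.

The 3-furyl member's barrier moves by -1.9 kcal/mol from the gas phase to the conductor-like model of toluene, the 4-chlorophenyl member's by -2.8 kcal/mol; the 4-chlorophenyl member's barrier less the 3-furyl member's makes a gap of -1.0 kcal/mol before the change and of -1.9 kcal/mol after, a move of 0.9 kcal/mol.

Taking the counted pairs of the class together, 44 pairs of 31 reactions, the same change of medium moves a barrier by 1.4 kcal/mol in the median and a pair's gap by 0.7 kcal/mol, sizes without sign; eight of ten gaps move by 1.1 kcal/mol or less; where the gap is called in the gas phase, in 39 pairs, the order holds in the conductor-like model of toluene in 37, turns in none and is too close to call in 2; the count takes in this pair too.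

As for a further pair of this class, take the gap in the gas phase as the estimate of the gap in the conductor-like model of toluene, usually to within 1.1 kcal/mol; against a gap's 0.7 kcal/mol, a barrier's own median move is 1.4 kcal/mol: twice as much or more; these numbers leave aside how near the continuum model comes to the truth.

For this pair the gap's move is 0.9 kcal/mol: within the 1.1 kcal/mol that covers eight cases of ten; and an order that cannot be called in the gas phase is called in the conductor-like model of toluene: the lower barrier is the 4-chlorophenyl member's.

How often such an estimate holds was counted on some computed cases of the class; for further cases it may hold less often.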